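Which groups sit on or next to the reacting atoms of `C/[N:3]=[C:6](\C)[O:5][C:2](=O)C(F)F>>C[N:3]([C:6](C)=[O:5])[C:2](=O)C(F)F`?

The step drawn here, read from left to right, is a Mumm rearrangement.

The reactant `C/[N:3]=[C:6](\C)[O:5][C:2](=O)C(F)F` has no ring, and its one carbonyl group lies at C2. N3 carries a methyl group and stands double-bonded to C6. C6 carries a second methyl group and a single bond to O5. O5 links C6 to C2, and C2 bears a difluoromethyl group beside its carbonyl oxygen. The reacting atoms make a chain in the sequence N3, C6, O5, C2, with N3 and C2 as its two ends.

Which bonds change along that chain? N3-C2 forms, joining the two ends. O5-C2 breaks in the same step. C6-O5 rises to a double bond. C6-N3 drops to a single bond.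

What is new in the product `C[C:6](=[O:5])[N:3](C)[C:2](=O)C(F)F`? N3 now bears two carbonyl carbons, C6 and C2, beside its methyl group, and O5 is the carbonyl oxygen of C6.

Both barriers start from the reactant at its lowest located minimum; B3LYP-D3(BJ)/def2-SVP, gas phase, is the level of geometries, harmonic frequencies and energies alike; in this class one molecule passes through the saddle point.

The zero-point energy is the vibrational energy left at absolute zero; the saddle point's share less the starting point's is added to the electronic barrier.

The electronic barrier of this step, 11.9 kcal/mol, becomes 11.3 kcal/mol with zero-point energy: the correction amounts to -0.6 kcal/mol.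

A median correction of -0.8 kcal/mol comes from 155 counted steps of the class; the range -1.1 kcal/mol to -0.6 kcal/mol covers four of five; the step told here lies at the upper end of that range.

To estimate a further step of this class, take 0.8 kcal/mol off its electronic barrier and expect to be within 0.3 kcal/mol, as for at least four in five counted steps.

Here: 11.1 kcal/mol with the median correction, 11.3 kcal/mol by the calculation: 0.2 kcal/mol apart, inside the margin.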